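Bonds to make and break, read from the drawing: `CO[C:2](=[O:3])[CH-:4][N+:6]#[C:8]c1ccc(Cl)cc1>>CO[c:2]1[o:3][c:8](-c2ccc(Cl)cc2)[n:6][cH:4]1`. The step drawn here, read from left to right, is a ring closure of a C-acyl nitrile ylide to an oxazole. One bond is new on the product side, C8-O3, and no bond is gone outright as drawn. The other changes lie in the drawn bond orders: C2-O3 drops to a single bond, C4-C2 rises to a double bond, and the C8-N6 triple bond on the left is drawn as a double bond on the right. The left side is an open chain. C2 is the carbonyl carbon of a methyl ester, with O3 as its carbonyl oxygen and a methoxy oxygen as its other partner. C2 is joined to C4, a CH carbon with a formal negative charge, and C4 is joined to N6, which has a formal positive charge. N6 is triply bonded to C8, and C8 bears a para-chlorophenyl ring. The right side is a neutral oxazole, a five-membered ring that runs O3, C8, N6, C4, C2 and back to O3, with no formal charge on C4 or N6. By reaction energy is meant the difference between the reactant and the product, each at its lowest located minimum; all energies are electronic energies in the gas phase; the two levels differ in how the energy is computed, not in the structures: the geometries are those of B3LYP-D3(BJ)/def2-SVP. This step's reaction energy is -25.1 kcal/mol at B3LYP-D3(BJ)/def2-SVP and -32.9 kcal/mol at ωB97M-V/def2-TZVP; that is a shift of -7.8 kcal/mol. For this class (54 counted steps), the shift has a median of -7.9 kcal/mol, eight of ten from -8.7 kcal/mol to -6.6 kcal/mol; this step is among those counted and lies inside that span. For a further step in this class, the estimate of the reaction energy at ωB97M-V/def2-TZVP is the value at B3LYP-D3(BJ)/def2-SVP less 7.9 kcal/mol, usually to within 1.3 kcal/mol, that span's farthest reach from its median; it is the shift's spread that the margin measures: how near either level comes to the true value is another matter. Applied to this step, the rule turns -25.1 kcal/mol into -33.0 kcal/mol (less 7.9 kcal/mol), against -32.9 kcal/mol at ωB97M-V/def2-TZVP, 0.1 kcal/mol away, inside the margin; without the median shift the two values lie 7.8 kcal/mol apart.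

How often such an estimate holds was counted on some computed cases of the class; for further cases it may hold less often.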